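The step as drawn is `C[CH:1]=[N+:4]=[N-:6].C/[N:3]=[CH:9]/CCC#N>>C[C@@H:1]1[N:4]=[N:6][N:3](C)[C@H:9]1CCC#N`. On the left, C1 carries a methyl group and one hydrogen and is double-bonded to N4, the central nitrogen, and N6 stands at the end of that chain. In the second molecule, N3 carries a methyl group and is double-bonded to C9, while C9 carries one hydrogen and a chain of two methylene groups that ends in a cyano group. As drawn, from left to right, this step is a 1,3-dipolar cycloaddition of a diazo compound to an imine. Partner A is `C[CH:1]=[N+:4]=[N-:6]`, which bears C1, N4 and N6, and partner B is `C/[N:3]=[CH:9]/CCC#N`, which bears N3 and C9. The product is `C[C@@H:1]1[N:4]=[N:6][N:3](C)[C@H:9]1CCC#N`. Its five-membered ring holds C1, N4, N6, N3 and C9. Two bonds form, C1-C9 and N6-N3. C1-N4 drops to a single bond, and C9-N3 drops to a single bond. In the ring, C1 and N3 each keep their methyl group and C9 keeps its chain.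

How far have the two new bonds come at the transition state, and is one of them further along? Where between reactant and product does that point lie? Which partner gives electrons, what does it cost to bend each partner into shape, and how high is the barrier?

In the transition state the reacting atoms form a ring of five atoms. The optimised structure has 2.09 Å for C1-C9 and 2.24 Å for N6-N3 at the transition state, and the product has C1-C9 measuring 1.55 Å at the product end of the path and N6-N3 measuring 1.37 Å. The bond orders are of Wiberg's kind, in the IAO basis and the charges are IAO charges, at B3LYP-D3(BJ)/def2-SVP. On that measure, the bond order of N6-N3 at the transition state, 0.29, is smaller than that of C1-C9, 0.43. C1-C9 has covered 44% of the way to its product bond order at the transition state, and N6-N3 has covered 26% of the way to its product bond order. C1-C9 is further along than N6-N3 at the transition state. The bonds already present in the reactants show a bond order of 1.19 for C1-N4 at the transition state, a bond order of 1.53 for C9-N3 and a bond order of 2.33 for N4-N6. As for the position on the path, on average the two forming bonds stand at 35% of their change in bond order, and the transition state is early. The path runs in one stage.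

Electrons move between the partners on the way to this point: partner A has given up 0.17 e of charge at the transition state, and partner B has taken up 0.17 e of charge at the transition state. The energies now come in, and unless something else is named, an energy here is a free energy (low modes after Grimme, 1 M) at PBE0-D3(BJ)/def2-SVP on geometries from B3LYP-D3(BJ)/def2-SVP in the gas phase, and a barrier is counted from the separated molecules. Across the frontier orbitals, the gap from the HOMO of partner A to the LUMO of partner B at B3LYP-D3(BJ)/def2-SVP, 5.2 eV, is smaller than the gap from the HOMO of partner B to the LUMO of partner A at B3LYP-D3(BJ)/def2-SVP, 5.9 eV. Bending the partners into shape has its price, and the electronic distortion energy of partner A at B3LYP-D3(BJ)/def2-SVP in the gas phase, 20.7 kcal/mol, is larger than that of partner B, 11.9 kcal/mol. Set against this stands the attraction between them: the 20.7 kcal/mol of electronic energy to distort partner A, the 11.9 kcal/mol of electronic energy to distort partner B and the electronic interaction energy of -18.5 kcal/mol between them add up to the barrier of 14.1 kcal/mol in electronic energy above the separated molecules at B3LYP-D3(BJ)/def2-SVP in the gas phase. The climb in the full step comes out as a barrier of 26.4 kcal/mol in free energy (low modes after Grimme, 1 M) above the separated molecules at PBE0-D3(BJ)/def2-SVP//B3LYP-D3(BJ)/def2-SVP in the gas phase. The step ends with a reaction energy of -18.6 kcal/mol in free energy (low modes after Grimme, 1 M) between the separate, relaxed molecules of the two sides at PBE0-D3(BJ)/def2-SVP//B3LYP-D3(BJ)/def2-SVP in the gas phase.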